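`c1cc([C@@H:6]([CH3:9])[O:7][CH:3]=[O:4])ccn1`

Six atoms, C6, C9, H9, O4, C3 and O7, form the ring in which the bonds change in this reaction: `c1cc([C@@H:6]([CH3:9])[O:7][CH:3]=[O:4])ccn1>>c1cc([CH:6]=[CH2:9])ccn1.[O:7]=[CH:3][OH:4]`. The step drawn here, read from left to right, is an ester pyrolysis (syn elimination of an acid from a carboxylic or carbonic ester). The one molecule on the left is the formate ester `[CH3:9][C@@H:6]([O:7][CH:3]=[O:4])c1ccncc1`, in which O7 links the formyl carbon C3 to the stereocentre C6. C3 bears one hydrogen of its own, and O4 is its carbonyl oxygen. C9 is the carbon of a methyl group, and H9 is one of its three hydrogens. The pyridine ring on C6 is attached through the ring carbon opposite the nitrogen. The right side holds two molecules: the vinylpyridine `[CH2:9]=[CH:6]c1ccncc1`, with C6 and C9 as its vinyl carbons, and formic acid `[O:7]=[CH:3][OH:4]`, with C3, O4, O7 and H9. One bond is new on the product side: H9-O4, and O4 is now the hydroxyl oxygen of the acid. Two bonds are gone: H9-C9, from the methyl carbon, and C6-O7, the link between the two product molecules. C9-C6 rises to a double bond, with C9 as the methylene end of the vinyl group. O7-C3 rises to a double bond, and O7 is now the carbonyl oxygen of the acid. C3-O4 drops to a single bond. C6 is no stereocentre in the product. Throughout this class one molecule becomes two; energies, geometries and harmonic frequencies alike come from B3LYP-D3(BJ)/def2-SVP, gas phase; a reaction energy here is the product side's energy less the reactant side's, taken between the separate, relaxed molecules of the two sides; each species counts as an ideal gas at 1 atm, 298.15 K. A correction of -14.2 kcal/mol leads from this step's reaction energy of 19.1 kcal/mol in electronic energy to 4.9 kcal/mol in free energy. By itself the entropy term is -12.1 kcal/mol: each of the two products has translation and rotation of its own, where the one reactant had a single share; the rest of the correction, -2.1 kcal/mol, is zero-point energy and thermal enthalpy. Over 8,144 computed steps of every class in which one molecule becomes two (up to 24 non-hydrogen atoms), around a median of -15.1 kcal/mol, four in five of the corrections lie from -17.1 kcal/mol to -13.3 kcal/mol; for a step whose class is not counted, that gives: electronic reaction energy less 15.1 kcal/mol, margin 2.0 kcal/mol. That margin comes from the steps counted, most of which lose a small molecule, and does not hold for every class: many steps that split a molecule take off about 18 kcal/mol. Narrowed to this class (226 counted steps) the median correction is -14.9 kcal/mol and four in five fall between -15.9 kcal/mol and -14.0 kcal/mol; the step told here stands inside that range. The class's rule gives a further step's reaction energy in free energy as its electronic reaction energy less 14.9 kcal/mol, give or take 1.0 kcal/mol, as far as that range reaches from the median; the two margins come from how far the corrections scatter; the error of the level itself is in neither. The coarser rule, worked on this step, gives 4.0 kcal/mol where the calculation has 4.9 kcal/mol: 0.9 kcal/mol apart, inside the coarser rule's margin of 2.0 kcal/mol. With the class known, 19.1 kcal/mol less 14.9 kcal/mol comes to 4.2 kcal/mol, which leaves 0.7 kcal/mol to the computed 4.9 kcal/mol, inside the class's margin of 1.0 kcal/mol; on this step the class's rule is the closer of the two.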